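The forecaster thought at once of a ring contraction. The reactant `C=[C:2]1C[C:6](C)=[N:3][N:8]=[N:9]1` is a six-membered ring that holds three nitrogen atoms in a row, N3, N8 and N9. The product `C=[C:2]1C[C:6]1(C)[N:3]=[N+:8]=[N-:9]` is a three-membered carbon ring that carries the same three nitrogen atoms as an open chain on C6. C2 bears an exocyclic methylene group, C6 bears a methyl group, and one ring methylene lies between C2 and C6. C6-C2 forms and C2-N9 breaks.

What would this cost? The forecaster reasoned that a ring carbon-nitrogen bond would be given up for a carbon-carbon bond in a small ring. It mistakenly expected the methylene group on C2 to spread out whatever deficiency might develop at C2 as the nitrogen departs; C2 is vinylic, so such a deficiency would lie in an orbital orthogonal to the exocyclic π bond, out of conjugation with it. The forecaster argued that joining two ring carbons across a single methylene bridge should demand pyramidalization and compression of angles, and that the barrier should reflect this.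

Where would the saddle point lie? The forecaster reasoned that the product should lie above the reactant in energy, so that the transition state should stand on the product side. It expected the departing nitrogen to be already stretched away from C2. The forecaster pictured the new carbon-carbon contact as within bonding approach, and it thought that this contact would be the longer of the two distances.

Now the geometry. In the optimised saddle point the reacting atoms form a ring of five atoms, and the path has a single stage. The bond to be made is found as C6-C2 at 1.69 Å at the transition state, against C6-C2 at 1.47 Å at the product end of the path. For this distance, the blind forecast of 2.10 Å for C6-C2 at the transition state came out 0.41 Å too long.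

The bond to be given up starts with C2-N9 at 1.42 Å at the reactant end of the path and appears at the saddle point as C2-N9 at 2.00 Å at the transition state. The forecast of 2.05 Å for C2-N9 came out 0.05 Å too long, which counts as a hit.

How far have the bonds come? A word on terms: by bond order is meant the Wiberg bond order in the IAO basis, by charge the IAO charge, at B3LYP-D3(BJ)/def2-SVP. The saddle point shows a C6-C2 bond order of 0.65 at the transition state and a C2-N9 bond order of 0.46. Within the nitrogen chain it has an N8-N9 bond order of 2.01 and an N8-N3 bond order of 1.39, and next to the chain a C6-N3 bond order of 1.19. In terms of progress, C6-C2 has covered 67% of the way to its product bond order, and C2-N9 has covered 58% of the way to its product bond order. Over both, on average the two forming and breaking bonds stand at 62% of their change in bond order. As to the place of the saddle point on the path, the blind forecast that the transition state would be late holds: the saddle point is late.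

How high is the climb? On the convention: what follows is electronic energy at M06-2X/def2-TZVP on geometries from B3LYP-D3(BJ)/def2-SVP in the gas phase wherever nothing else is named, with each barrier counted from the minimum at the reactant end of the path. The two ends of the path are separated by a reaction energy of 18.2 kcal/mol in electronic energy between the minima at the two ends of the path at M06-2X/def2-TZVP//B3LYP-D3(BJ)/def2-SVP in the gas phase. The calculation gives a barrier in electronic energy above the minimum at the reactant end of the path at M06-2X/def2-TZVP//B3LYP-D3(BJ)/def2-SVP in the gas phase that comes to 68.4 kcal/mol. Against that figure, the blind forecast of 38.0 kcal/mol for the barrier in electronic energy above the minimum at the reactant end of the path at M06-2X/def2-TZVP//B3LYP-D3(BJ)/def2-SVP in the gas phase came out 30.4 kcal/mol too low.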